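How much of the new nitrogen-nitrogen bond is in place at the top of the barrier, when the end of a diazo group reaches an imine nitrogen in the same molecule?

The reaction as drawn is `C[C:8](/[CH:5]=[N:7]/c1ccoc1)=[N+:1]=[N-:2]>>C[c:8]1[cH:5][n:7](-c2ccoc2)[n:2][n:1]1`. As drawn, from left to right, this step is a ring closure of an alpha-diazoimine to a 1,2,3-triazole.

The reacting part of the starting molecule is an open chain. C8 carries a methyl group and the diazo unit, in which N1 bears the formal positive charge and N2, the terminal atom, the formal negative one. C8 is also joined to C5, a carbon with one hydrogen, and C5 is doubly bonded to N7, which carries the furan ring. One bond forms, N7-N2. The triazole of the product has five ring atoms, three of them nitrogen. The methyl group and the furan ring stay outside that ring, on C8 and N7. In the product, C5-C8 gains double-bond character, while N7-C5, C8-N1 and N1-N2 become ring bonds.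

This leaves several questions open. How wide is the N7-N2 gap at the transition state? How far have three of the neighbouring bonds moved by then? Where between reactant and product does that point lie? Does charge gather at either end of the new bond?

The optimised transition state has an N7-N2 distance of 2.25 Å at the transition state, to be read beside an N7-N2 distance of 1.35 Å at the product end of the path. Bond orders put this distance in proportion; here the bond orders are of Wiberg's kind, in the IAO basis and the charges are IAO charges, at B3LYP-D3(BJ)/def2-SVP. N7-N2 has covered 22% of the way to its product bond order at the transition state. The new bond itself shows N7-N2 with a bond order of 0.32. Among the neighbours, the structure has C5-C8 with a bond order of 1.23, N7-C5 with a bond order of 1.62 and N1-N2 with a bond order of 2.20. As for the place of this point on the path, this is an early transition state. Along the path the bonds change in one stage.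

Now the charges at the two ends of the new bond. At the imine end the calculation has N7 with a charge of -0.30 e at the reactant end of the path and N7 with a charge of -0.25 e at the transition state. At the terminal atom of the diazo unit it has N2 with a charge of -0.09 e at the reactant end of the path and N2 with a charge of -0.05 e at the transition state.

How high is the climb, and where does the step end? For the energies, unless the sentence names something else, read every energy as electronic energy at ωB97M-V/def2-TZVP on geometries from B3LYP-D3(BJ)/def2-SVP in the gas phase and every barrier as measured from the minimum at the reactant end of the path. The step has a barrier of 9.2 kcal/mol in electronic energy above the minimum at the reactant end of the path at ωB97M-V/def2-TZVP//B3LYP-D3(BJ)/def2-SVP in the gas phase. Its end lies at a reaction energy of -25.1 kcal/mol in electronic energy between the minima at the two ends of the path at ωB97M-V/def2-TZVP//B3LYP-D3(BJ)/def2-SVP in the gas phase.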